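`CC(=O)O[C:8]1=[CH:3][C:5](=O)[C@H:9]1C#N`

The reactant is a four-membered ring. C8 carries the acetoxy group and is double-bonded to C3, which bears one hydrogen. C5 is the carbonyl carbon of the ring and is joined by a single bond to C9, which carries the cyano group and one hydrogen. A single bond from C9 to C8 closes the ring, and the acetoxy and cyano groups stand on neighbouring ring carbons. The step as drawn is `CC(=O)O[C:8]1=[CH:3][C:5](=O)[C@H:9]1C#N>>CC(=O)O/[C:8]([CH:3]=[C:5]=O)=[CH:9]/C#N`.

The step drawn here, read from left to right, is an electrocyclic ring opening of a cyclobutenone to a vinylketene.

Reading the two sides against each other, C5-C9 breaks and the ring is lost. C5-C3 rises to a double bond, C8-C9 rises to a double bond, and C3-C8 drops to a single bond. C5 now holds two double bonds, one to its oxygen and one to C3, while the acetoxy group stays on C8 and the cyano group stays on C9.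

The saddle point and the minima on both sides were optimised at B3LYP-D3(BJ)/def2-SVP, and each further level below is a single point on those structures. How high is the barrier of this ring opening, what reaction energy belongs to it, and how far do these numbers differ from level to level? Unless something else is named, an energy here is an electronic energy at B3LYP-D3(BJ)/def2-SVP in the gas phase, and a barrier is counted from the minimum at the reactant end of the path. For the ring opening, the calculation gives a barrier in electronic energy above the minimum at the reactant end of the path at B3LYP-D3(BJ)/def2-SVP in the gas phase that comes to 18.9 kcal/mol. The two ends of the path are related by a -5.9 kcal/mol reaction energy in electronic energy between the minima at the two ends of the path at B3LYP-D3(BJ)/def2-SVP in the gas phase.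

Two further levels take up these structures. The saddle point then stands at a barrier in electronic energy above the minimum at the reactant end of the path at ωB97X-D/def2-SVP//B3LYP-D3(BJ)/def2-SVP in the gas phase that comes to 24.7 kcal/mol. The minima at the ends of the path give a -0.1 kcal/mol reaction energy in electronic energy between the minima at the two ends of the path at ωB97X-D/def2-SVP//B3LYP-D3(BJ)/def2-SVP in the gas phase. In terms of the shift, going from B3LYP-D3(BJ)/def2-SVP to ωB97X-D/def2-SVP//B3LYP-D3(BJ)/def2-SVP, in electronic energy in the gas phase, raises the barrier, counted from the minimum at the reactant end of the path, by 5.8 kcal/mol.

The ring opening now comes out with a barrier in electronic energy above the minimum at the reactant end of the path at M06-2X/def2-TZVP//B3LYP-D3(BJ)/def2-SVP in the gas phase that comes to 21.5 kcal/mol. For the two ends of the path, the calculation has a -3.6 kcal/mol reaction energy in electronic energy between the minima at the two ends of the path at M06-2X/def2-TZVP//B3LYP-D3(BJ)/def2-SVP in the gas phase. In terms of the shift, going from B3LYP-D3(BJ)/def2-SVP to M06-2X/def2-TZVP//B3LYP-D3(BJ)/def2-SVP, in electronic energy in the gas phase, raises the barrier, counted from the minimum at the reactant end of the path, by 2.6 kcal/mol.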